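The forecaster had the two drawn structures, the bonds that change, the level and the medium in front of it, and not one number from the calculation. The reaction as drawn is `Clc1cccc([N:9]=[N+:8]=[N-:1])c1.CO/[CH:3]=[CH:2]/[N+](=O)[O-]>>CO[C@@H:3]1[N:1]=[N:8][N:9](c2cccc(Cl)c2)[C@H:2]1[N+](=O)[O-]`. As drawn, from left to right, this step is a 1,3-dipolar cycloaddition of an azide to an alkene. Partner A is `[N-:1]=[N+:8]=[N:9]c1cccc(Cl)c1`, which bears N1, N8 and N9, and partner B is `CO/[CH:3]=[CH:2]/[N+](=O)[O-]`, which bears C2 and C3.

Reading the drawing, partner A is a chain of three nitrogens on a benzene ring that bears a chlorine. N9 is the nitrogen joined to that ring, N8 stands in the middle with the formal plus charge, and N1 is the free end with the formal minus charge. Partner B is a two-carbon alkene, and each of its carbons keeps one hydrogen. C3 carries the methoxy group and C2 carries the nitro group. Two bonds form, N9-C2 and N1-C3. C2-C3 drops to a single bond, and N9-N8 drops to a single bond. In the product, N1, N8, N9, C2 and C3 make a five-membered ring, with the aryl ring still on N9.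

The forecaster reasoned that the two groups on the alkene would polarize it. The forecaster pictured C3 as the site open to attack and C2 as the carbon whose charge the nitro group would stabilize. It mistook N1 for the nucleophilic end of the azide and N9 for the electrophilic end, whereas in an azide the substituted nitrogen is the nucleophilic end and the terminal nitrogen the electrophilic one. On that premise, it thought the chloroaryl group should mainly make N9 a better acceptor. The forecaster expected N1-C3 to be a fairly advanced partial bond at the transition state. N9-C2 should still be long at that point. The forecaster judged that the transition state would be central, neither clearly early nor clearly late. For the barrier, the forecaster reasoned that the match of polarities it had assumed should ease the electronic climb. It argued that joining two molecules would add an entropy penalty in free energy. It concluded that the polarization should keep the free-energy barrier toward the lower end of the range it had in mind.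

Now to the calculation, beginning with the geometry. The path has a single stage. Start with the bond to the methoxy carbon: the optimised structure has N1-C3 at 2.03 Å at the transition state. The forecast of 2.05 Å for N1-C3 proved 0.02 Å too long, which counts as a hit. Then the bond to the nitro carbon, where the saddle point shows N9-C2 at 2.07 Å. The forecast of 2.55 Å for N9-C2 proved 0.48 Å too long. For scale, the calculation has N9-C2 at 1.43 Å at the product end of the path and N1-C3 at 1.48 Å.

Lengths alone give no measure of how far the electrons have moved. By bond order is meant the Wiberg bond order in the IAO basis, by charge the IAO charge, at B3LYP-D3(BJ)/def2-SVP. The bond order of N9-C2 at the transition state, 0.36, is smaller than that of N1-C3, 0.42. Among the bonds already present in the partners, the saddle point carries a bond order of 1.39 for N9-N8 at the transition state, a bond order of 1.34 for C2-C3 and a bond order of 2.04 for N1-N8. The two forming bonds show a synchronicity of 0.90 at the transition state. N9-C2 has made 36% of its change in bond order at the transition state, and N1-C3 has made 44% of its change in bond order. On average the two forming bonds stand at 40% of their change in bond order. The blind forecast that the transition state would be central does not hold: this is an early transition state.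

The charges on the atoms of the new ring come next. For the nitrogen on the aryl ring, the calculation sets N9 with a charge of -0.24 e at the reactant end of the path against N9 with a charge of -0.15 e at the transition state. For the nitro carbon, the pair is C2 with a charge of -0.17 e at the reactant end of the path and C2 with a charge of -0.09 e at the transition state. Counted over whole molecules, partner A has taken up 0.04 e of charge at the transition state, and partner B has given up 0.04 e of charge at the transition state.

The orbitals of the separate molecules are the next thing to look at. One partner has the HOMO of partner A at -6.6 eV at B3LYP-D3(BJ)/def2-SVP and the LUMO of partner A at -1.4 eV at B3LYP-D3(BJ)/def2-SVP. The other has the HOMO of partner B at -7.4 eV at B3LYP-D3(BJ)/def2-SVP and the LUMO of partner B at -2.1 eV at B3LYP-D3(BJ)/def2-SVP. Pairing them across the two molecules, the gap from the HOMO of partner B to the LUMO of partner A at B3LYP-D3(BJ)/def2-SVP, 6.0 eV, is larger than the gap from the HOMO of partner A to the LUMO of partner B at B3LYP-D3(BJ)/def2-SVP, 4.4 eV.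

Energies remain. The setting, unless another is named: free energy (low modes after Grimme, 1 M), M06-2X/def2-TZVP//B3LYP-D3(BJ)/def2-SVP, the gas phase, with a barrier measured from the separated molecules. The price of reshaping the molecules comes to 26.5 kcal/mol of electronic energy to distort partner A into its transition-state shape at B3LYP-D3(BJ)/def2-SVP in the gas phase. For the other molecule there is 13.0 kcal/mol of electronic energy to distort partner B into its transition-state shape at B3LYP-D3(BJ)/def2-SVP in the gas phase. Once the two reshaped partners meet, the calculation has an electronic interaction energy of -21.9 kcal/mol between the two distorted partners at the transition state at B3LYP-D3(BJ)/def2-SVP in the gas phase. Put in one line, the 26.5 kcal/mol of electronic energy to distort partner A, the 13.0 kcal/mol of electronic energy to distort partner B and the electronic interaction energy of -21.9 kcal/mol between them add up to the barrier of 17.6 kcal/mol in electronic energy above the separated molecules at B3LYP-D3(BJ)/def2-SVP in the gas phase. The ledger for the step as a whole shows a reaction energy that comes to -6.9 kcal/mol between the separate, relaxed molecules of the two sides, in free energy (low modes after Grimme, 1 M) at M06-2X/def2-TZVP//B3LYP-D3(BJ)/def2-SVP in the gas phase. Next comes a barrier of 38.8 kcal/mol above the separated molecules, in free energy (low modes after Grimme, 1 M) at M06-2X/def2-TZVP//B3LYP-D3(BJ)/def2-SVP in the gas phase. The blind forecast of 26.0 kcal/mol for the barrier in free energy (low modes after Grimme, 1 M) above the separated molecules at M06-2X/def2-TZVP//B3LYP-D3(BJ)/def2-SVP in the gas phase proved 12.8 kcal/mol too low.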